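Student: Which bonds change when this nitrile imine turns into an azine, and what sits at the atoms involved?

Tutor: Take the step as drawn, `CC(C)C/[C:10](=[C:6](\C)[N-:1][N+:2]#[C:9]C)[CH3:4]>>CC(C)C[C:10](/[C:6](C)=[N:1]\[N:2]=[CH:9]\C)=[CH2:4]`, and read off the groups at its reacting atoms. C9, the nitrile carbon, bears a methyl group. C4 is the carbon of another methyl group, attached to C10, and C10 also bears an isobutyl group. C6, the vinyl carbon next to the dipole, bears a methyl group of its own.

As drawn, from left to right, this step is a [1,6] shift of hydrogen from a methyl group, cis to the dipole on the far carbon of the vinyl group, to the nitrile carbon of an N-vinyl nitrile imine, giving an azine. This shift is one of two rival steps of this nitrile imine, and this calculation does not show it to beat the other, ring closure to a 4H-pyrazole.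

The reactant is one open-chain molecule with two formal charges: N1 is drawn negative and N2 positive, and N2-C9 is drawn as a triple bond. C9 carries no hydrogen on this side. The product is one open-chain molecule with no formal charges, an azine with a methylene end at C10.

One bond forms and one breaks: H4-C9 is new on the product side, and H4-C4 is gone. C4-C10 rises to a double bond, and C4 becomes the methylene end. C10-C6, the vinyl double bond of the reactant, drops to a single bond. C6-N1 rises to a double bond. N2-C9 is drawn triple in the reactant and double in the product, where C9 bears the former H4.

Throughout this class one molecule becomes another; a single level serves throughout, B3LYP-D3(BJ)/def2-SVP in the gas phase, for geometries and harmonic frequencies too; the two reaction energies told here are taken between the reactant and the product, each at its lowest located minimum, as the product side's energy less the reactant side's. This step's reaction energy: -20.8 kcal/mol in electronic energy, -20.4 kcal/mol with zero-point energy; the correction is +0.4 kcal/mol. The correction is a change in zero-point energy, the energy that every vibration keeps even at absolute zero: no molecule is gained or lost here, so the correction reflects stiffer or softer vibrations, not more or fewer of them. Over all 17,607 computed steps in which one molecule becomes another, whatever their class, none larger than 26 non-hydrogen atoms, the corrections have their median at 0.0 kcal/mol; -0.9 kcal/mol to +1.9 kcal/mol holds four in five; where no class is known, the rule by the count of molecules adds nothing to the electronic reaction energy; keep a margin of 1.9 kcal/mol. The 99 steps counted for this class have their median correction at +0.7 kcal/mol, and four in five of the corrections lie between +0.3 kcal/mol and +1.0 kcal/mol; this step lies inside that range. On a further step of the class the estimate of the reaction energy with zero-point energy is its electronic reaction energy plus 0.7 kcal/mol, with a margin of 0.4 kcal/mol, and at least four in five of the counted corrections lie that near the median; the two margins come from how far the corrections scatter; the error of the level itself is in neither; the class's margin, 0.4 kcal/mol, is more than half of its median correction's 0.7 kcal/mol: the class's rule tells the sign of the correction rather than its size. On this step the rule by the count of molecules adds nothing: -20.8 kcal/mol against -20.4 kcal/mol computed, 0.4 kcal/mol apart, inside the count's margin of 1.9 kcal/mol. By the class's median, -20.8 kcal/mol plus 0.7 kcal/mol, the estimate for this step is -20.1 kcal/mol: a gap of 0.3 kcal/mol to the computed -20.4 kcal/mol, inside the class's margin of 0.4 kcal/mol; the nearer estimate is the class's. B3LYP-D3(BJ)/def2-SVP puts this step's electronic reaction energy too high: on the same geometries ωB97M-V/def2-TZVP gives -29.1 kcal/mol.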